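For the step `C[Si](C)(C)C[C:8](/[CH:5]=[C:3](/C)[O:4][SiH3:6])=[O:7]>>C[Si](C)(C)C/[C:8](=[CH:5]/[C:3](C)=[O:4])[O:7][SiH3:6]`, which bonds are made and broken, and what barrier does the calculation give it?

The step drawn here, read from left to right, is a 1,5-shift of a silyl group between the two oxygens of a silyl enol ether of a 1,3-dicarbonyl compound.

O7-Si6 has to be made and O4-Si6 has to be broken, and Si6 is the one atom that changes its oxygen partner. The reactant `C/[C:3](=[CH:5]/[C:8](=[O:7])C[Si](C)(C)C)[O:4][SiH3:6]` is an open chain. Its reacting atoms run O4, C3, C5, C8, O7 in a row of five, with Si6 at the O4 end. Si6 carries three hydrogens besides O4. O4 has two single bonds, one to Si6 and one to C3. C3 carries a methyl group and has a double bond to C5. C5 carries one hydrogen and has a single bond to C8. C8 is a carbonyl carbon, with a double bond to O7 and a single bond to a methylene group. That methylene group carries a trimethylsilyl group, and none of its bonds changes between the two drawn structures. As drawn, O4 and C8 lie on the same side of the double bond between C3 and C5.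

Four bonds of the chain change their order. C8-C5 rises to a double bond. C3-O4 rises to a double bond. O7-C8 drops to a single bond. C5-C3 drops to a single bond. The hydrogen on C5, the methyl group on C3 and the methylene group on C8 stay where they are.

The product `C[C:3](=[O:4])/[CH:5]=[C:8](/C[Si](C)(C)C)[O:7][SiH3:6]` is an isomer of the reactant, and it is neutral as well. New in it are the silyl group on O7 and the ketone carbonyl at C3, and C8 now bears O7 and a double bond to C5, with O7 and C3 on the same side of that double bond.

Gas phase, electronic energies, barriers from the reactant at its lowest located minimum; the geometries come from B3LYP-D3(BJ)/def2-SVP. From B3LYP-D3(BJ)/def2-SVP to B3LYP-D3(BJ)/def2-TZVP this step's barrier goes from 4.3 kcal/mol to 4.7 kcal/mol: by +0.4 kcal/mol. Its class, 100 steps computed alike, has a median of +0.7 kcal/mol for that change, with eight of ten from +0.2 kcal/mol to +1.4 kcal/mol: this step lies inside that span. A next step of this class computed alike: its barrier at B3LYP-D3(BJ)/def2-SVP plus the class's median, give or take 0.7 kcal/mol, is what to expect at B3LYP-D3(BJ)/def2-TZVP: it held in eight of ten or more of these steps. On this step itself 4.3 kcal/mol with the median added gives 5.0 kcal/mol, 0.3 kcal/mol from the 4.7 kcal/mol at B3LYP-D3(BJ)/def2-TZVP: within that allowance; with nothing added the two barriers lie 0.4 kcal/mol apart; this step is one of the 100 steps counted.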